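We begin at the frontier orbitals of the two molecules on the board, where partner A is `FC(F)(F)O[c:9]1nc[cH:3][n:2][n:1]1`, which bears N1, N2, C3 and C9, and partner B is `[CH:8]#[C:7]Cc1ccc(Cl)cc1`, which bears C7 and C8. Partner A has the HOMO of partner A at -7.1 eV at B3LYP-D3(BJ)/def2-SVP and the LUMO of partner A at -2.7 eV at B3LYP-D3(BJ)/def2-SVP. Partner B has the HOMO of partner B at -6.6 eV at B3LYP-D3(BJ)/def2-SVP and the LUMO of partner B at -0.7 eV at B3LYP-D3(BJ)/def2-SVP. Which pairing of orbitals do we look at? The gap from the HOMO of partner B to the LUMO of partner A at B3LYP-D3(BJ)/def2-SVP, 3.9 eV, is smaller than the gap from the HOMO of partner A to the LUMO of partner B at B3LYP-D3(BJ)/def2-SVP, 6.4 eV.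

Now the whole change, as drawn: `FC(F)(F)O[c:9]1nc[cH:3][n:2][n:1]1.Clc1ccc(C[C:7]#[CH:8])cc1>>FC(F)(F)O[c:9]1nc[cH:3][c:7](Cc2ccc(Cl)cc2)[cH:8]1.[N:2]#[N:1]`. As drawn, from left to right, this step is a Diels-Alder reaction of a triazine or pyridazine with an alkyne in which dinitrogen leaves in the same kinetic step. From the saddle point the path followed at this level leads down to the aromatic ring and dinitrogen; at the bicyclic adduct's geometry, far below the saddle point, it crosses a nearly flat shelf, falling only a little, without stopping at a minimum: on this path cycloaddition and loss of dinitrogen are one step.

Let us read the ring of partner A. It has six atoms, three of them nitrogen. C9 carries the trifluoromethoxy group and is bonded to N1 and to the third ring nitrogen. C3 carries a hydrogen and is bonded to N2, and N1 and N2 are neighbours. In partner B, C8 is the terminal alkyne carbon with its hydrogen, and C7 carries the methylene group that leads to the chlorophenyl ring. C9-C8 and C3-C7 are the new bonds, C9-N1 and N2-C3 break, and N1 and N2 leave as dinitrogen.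

The bond orders are of Wiberg's kind, in the IAO basis and the charges are IAO charges, at B3LYP-D3(BJ)/def2-SVP. With that scale on the board, we can put our questions. The two ends of the alkyne differ, and so do C9 and C3: do the two new bonds keep pace with each other? Do the two bonds to nitrogen? And where between the two ends of the path does the saddle point lie?

The optimised saddle point has 2.11 Å for C9-C8 and 2.19 Å for C3-C7 and 1.38 Å for C9-N1 and 1.38 Å for N2-C3 at the transition state. For comparison, partner A starts with C9-N1 at 1.33 Å at the reactant end of the path and N2-C3 at 1.33 Å. The new ring ends with C9-C8 at 1.40 Å at the product end of the path and C3-C7 at 1.41 Å.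

How far has each bond come? C9-C8 has covered 27% of the way to its product bond order at the transition state, and C3-C7 has covered 24% of the way to its product bond order. C9-N1 has covered 15% of the way to its product bond order, and N2-C3 has covered 15% of the way to its product bond order. Along the path C9-C8 and C3-C7 change together, and along the path N2-C3 and C9-N1 change together. And between the two pairs? Along the path C9-N1 lags behind C9-C8, and along the path N2-C3 lags behind C3-C7.

What of the bond between the two leaving nitrogens and the one between the alkyne carbons? The saddle point carries N1-N2 with a bond order of 1.63 at the transition state and C8-C7 with a bond order of 2.44.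

Where does all this place the saddle point? On average the four forming and breaking bonds stand at 20% of their change in bond order, and the saddle point is early. The path runs in two stages through a single transition state, with no minimum between them.

Which way has charge moved by then? Partner B has given up 0.08 e of charge at the transition state, and partner A has taken up 0.08 e of charge at the transition state.

Now the energies. Unless the sentence names something else, read every energy as electronic energy at ωB97M-V/def2-TZVP on geometries from B3LYP-D3(BJ)/def2-SVP in the gas phase and every barrier as measured from the complex of the two partners. How high is the climb to this saddle point? It comes out as a 30.2 kcal/mol barrier at ωB97M-V/def2-TZVP//B3LYP-D3(BJ)/def2-SVP in the gas phase, in electronic energy, above the complex of the two partners. And where does the step end? The calculation gives a -96.5 kcal/mol reaction energy at ωB97M-V/def2-TZVP//B3LYP-D3(BJ)/def2-SVP in the gas phase, in electronic energy, between the minima at the two ends of the path.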